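The trimethylsilyl member: `C[Si](C)(C)[C:2]1=[C:5](C(F)(F)F)[N:6](C)[C:9](=[O:1])[C:8]1=O>>C[Si](C)(C)[C:2](=[C:8]=O)/[C:5](C(F)(F)F)=[N:6]/C.[C-:9]#[O+:1]`

The acetyl(methyl)amino member: `CC(=O)N(C)[C:2]1=[C:5](C(F)(F)F)[N:6](C)[C:9](=[O:1])[C:8]1=O>>CC(=O)N(C)[C:2](/[C:5](C(F)(F)F)=[N:6]/C)=[C:8]=O.[C-:9]#[O+:1]`

As drawn, from left to right, either reaction is a loss of carbon monoxide from a pyrrole-2,3-dione to an imidoylketene.

The single change between the two structures is the group on C2: the trimethylsilyl member has a silicon atom there with three methyl groups, and the acetyl(methyl)amino member has a nitrogen atom carrying one methyl group and one acetyl group. The rest of the drawing is identical. Each starting material is a five-membered ring of four carbons and one nitrogen, running C2, C5, N6, C9, C8 and back to C2. C2 and C5 share the ring's carbon-carbon double bond. C5 carries a trifluoromethyl group and N6 a methyl group. C9 is the amide carbonyl carbon, double-bonded to O1, and C8 is the ketone carbonyl carbon beside it.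

In both reactions two ring bonds break, N6-C9 and C9-C8, which sets C9 and O1 free as carbon monoxide. In the open chain that remains, N6-C5 rises to a double bond, C2-C5 drops to a single bond and C8-C2 rises to a double bond; in the carbon monoxide, C9-O1 rises to a triple bond.

The varied group keeps its bond to C2. C2 is an end of neither breaking bond, but it stands next to C8, an end of C9-C8. The products are carbon monoxide and the imidoylketene, with its imine at C5 and N6 and its ketene at C2 and C8.

The kind of energy and the level stay the same throughout: electronic energy, at B3LYP-D3(BJ)/def2-SVP; for either member a barrier is the height above the reactant at its lowest located minimum; a gap is called only where it is larger than 1.0 kcal/mol; the geometries come from the gas phase for both media.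

In the gas phase one finds a barrier of 45.8 kcal/mol for the trimethylsilyl member and of 49.8 kcal/mol for the acetyl(methyl)amino member; between the two lies a gap of 4.0 kcal/mol, the trimethylsilyl member being the lower.

The trimethylsilyl member comes to a barrier of 47.8 kcal/mol in a conductor-like polarizable continuum model of toluene, the acetyl(methyl)amino member to one of 51.7 kcal/mol; the trimethylsilyl member's is the lower by 3.9 kcal/mol.

Going from the gas phase to the conductor-like model of toluene, the barrier of the trimethylsilyl member moves by +2.0 kcal/mol, that of the acetyl(methyl)amino member by +1.9 kcal/mol; with its sign, as the acetyl(methyl)amino member's barrier less the trimethylsilyl member's, the gap reads +4.0 kcal/mol and then +3.9 kcal/mol: a move of 0.1 kcal/mol.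

Across 202 counted pairs of 139 reactions in this class, a single barrier moves by a median of 2.7 kcal/mol, the gap of a pair by a median of 0.4 kcal/mol, signs left aside; eight of ten gaps keep within 0.9 kcal/mol; of the 139 pairs whose gap is called in the gas phase, the order is kept in the conductor-like model of toluene by 134, turned round by none and too close to call for 5; this pair is among those counted.

If a further pair of this class is in question, the gap in the conductor-like model of toluene is usually found within 0.9 kcal/mol of the gap in the gas phase; against a gap's 0.4 kcal/mol, a barrier's own median move is 2.7 kcal/mol: twice as much or more; how true the continuum model is lies outside these numbers.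

Here the gap moves by 0.1 kcal/mol and so lies within the 0.9 kcal/mol that eight of ten keep; the order of the two holds, with the trimethylsilyl member the lower in the gas phase as in the conductor-like model of toluene.

How often such an estimate holds was counted on some computed cases of the class; for further cases it may hold less often.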